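Let us start with what is drawn on the board. The dipole is `[CH2:1]=[N+:4](C)[N-:8]C(=O)C(F)(F)F`: N4 carries a methyl group and the methylene end C1, and N8 carries the trifluoroacetyl group. Its partner is the terminal alkyne `[CH:7]#[C:6]C(F)F`, where C7 is the terminal carbon and C6 bears the difluoromethyl group. We write the whole reaction out as `C[N+:4](=[CH2:1])[N-:8]C(=O)C(F)(F)F.FC(F)[C:6]#[CH:7]>>C[N:4]1[CH2:1][C:6](C(F)F)=[CH:7][N:8]1C(=O)C(F)(F)F`. Two bonds form, C1-C6 and N8-C7. The drawn product carries a five-membered ring.

Now we make one change. In the second member the alkyne is `[CH:7]#[C:6]C1OCCO1`, and the 1,3-dioxolan-2-yl group stands on C6 where the difluoromethyl group stood. The dipole stays as it is. C6 is an atom at which a new bond forms, so the change sits directly on a reacting atom.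

What would we expect from the structures alone? The forecaster reasoned that the trifluoroacetyl group would drain density from N8. It reasoned that the dipole would be the electrophile and the alkyne the nucleophile. The forecaster argued that anything pulling density out of the triple bond should raise the barrier. It thought the two fluorines would do just that. The forecaster expected the oxygens of the dioxolane ring to withdraw more weakly, and it mistakenly expected their lone pairs to give some density back to the triple bond, though a saturated carbon keeps them out of conjugation with it. The forecaster concluded that the 1,3-dioxolan-2-yl member would have the lower barrier. It guessed a figure for the gap by which the difluoromethyl member would be slower.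

Unless something else is named, an energy here is an electronic energy at ωB97M-V/def2-TZVP on geometries from B3LYP-D3(BJ)/def2-SVP in the gas phase and a barrier is counted from the complex of the two partners. The blind forecast that the 1,3-dioxolan-2-yl member would have the lower barrier does not hold: the barrier in electronic energy above the complex of the two partners at ωB97M-V/def2-TZVP//B3LYP-D3(BJ)/def2-SVP in the gas phase for the 1,3-dioxolan-2-yl member, 13.6 kcal/mol, is higher than that for the difluoromethyl member, 11.8 kcal/mol. On the size of the gap, the blind forecast of 1.5 kcal/mol for the gap by which the 1,3-dioxolan-2-yl member would lie below the other, both barriers taken in electronic energy above the complex of the two partners at ωB97M-V/def2-TZVP//B3LYP-D3(BJ)/def2-SVP in the gas phase, came out 3.3 kcal/mol too large. Taking the two members in order, the barrier in electronic energy above the complex of the two partners at ωB97M-V/def2-TZVP//B3LYP-D3(BJ)/def2-SVP in the gas phase of the 1,3-dioxolan-2-yl member lies 1.8 kcal/mol above that of the difluoromethyl member.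

Next we stand at each member's transition state and ask about the bonds. By bond order is meant the Wiberg bond order in the IAO basis, by charge the IAO charge, at B3LYP-D3(BJ)/def2-SVP. Our eye goes to C1-C6, at the carbon that carries the group, and then to N8-C7, at the terminal carbon. The two members are about the same in the share of its change in bond order that C1-C6 has made, the share of its change in bond order that N8-C7 has made, the charge on C1, the charge on N8 and the charge on C6, all at the transition state. The transition state is early in both members.

Now we turn to C7, the terminal carbon of the alkyne. The calculation has -0.12 e on C7 at the transition state of the difluoromethyl member and -0.14 e on C7 at the transition state of the 1,3-dioxolan-2-yl member.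

We follow each path through to its product. Here, the reaction energy in electronic energy between the minima at the two ends of the path at ωB97M-V/def2-TZVP//B3LYP-D3(BJ)/def2-SVP in the gas phase for the 1,3-dioxolan-2-yl member, -57.8 kcal/mol, is higher than that for the difluoromethyl member, -59.4 kcal/mol.

Two further barriers go on the board. One is a barrier for the difluoromethyl member of 8.8 kcal/mol in electronic energy above the complex of the two partners at B3LYP-D3(BJ)/def2-SVP in the gas phase. The other is a barrier for the 1,3-dioxolan-2-yl member of 10.6 kcal/mol in electronic energy above the complex of the two partners at B3LYP-D3(BJ)/def2-SVP in the gas phase.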